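Notes for later: one saddle point, several numbers that all go by the name of the barrier.

Start with what sits where in `Cl[c:9]1nc[cH:7][n:2][n:4]1.CCC(=O)C(C)(C)[C:8]#[CH:3]>>CCC(=O)C(C)(C)[c:8]1[c:9](Cl)nc[cH:7][cH:3]1.[N:2]#[N:4]`. The ring molecule has six ring atoms, three of them nitrogen. C9 carries the chlorine and is bonded to N4 and to a ring nitrogen without a label. C7 carries a hydrogen and is bonded to N2 and to an unlabelled ring carbon. N2 and N4 are bonded to each other, so the two nitrogens that leave are neighbours in the ring. On the alkyne, C3 is the terminal carbon with its hydrogen. C8 carries a carbon with two methyl groups, and that carbon in turn carries the ketone carbonyl with its ethyl group.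

As drawn, C9-C8 and C7-C3 form, while C9-N4 and N2-C7 break. N2 and N4 leave as dinitrogen. The new ring has six atoms, one of them nitrogen. In it, the chlorine on C9 stands right beside the substituted C8.

As drawn, from left to right, this step is a Diels-Alder reaction of a triazine or pyridazine with an alkyne in which dinitrogen leaves in the same kinetic step.

From the saddle point the path followed at this level leads down to the aromatic ring and dinitrogen and passes the bicyclic adduct's geometry without stopping at a minimum.

So how high is this saddle point, and what exactly is the number counted from? How far does it move on the same geometries when the level changes? And what happens to it when a continuum solvent enters?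

To fix the convention for these notes: energies are given in electronic energy at ωB97M-V/def2-TZVP//B3LYP-D3(BJ)/def2-SVP in the gas phase and a barrier is counted from the separated molecules, unless something else is named. For this saddle point the calculation gives a barrier that comes to 24.2 kcal/mol above the separated molecules, in electronic energy at ωB97M-V/def2-TZVP//B3LYP-D3(BJ)/def2-SVP in the gas phase.

Now the same structures, with only the single-point level swapped. Level after level on the same structures (the saddle point and the minima on both sides, from B3LYP-D3(BJ)/def2-SVP), the barrier in electronic energy above the separated molecules in the gas phase reads 17.6 kcal/mol at B3LYP-D3(BJ)/def2-SVP, 18.0 kcal/mol at B3LYP-D3(BJ)/6-31G(d), 23.1 kcal/mol at B3LYP-D3(BJ)/def2-TZVP, 21.9 kcal/mol at M06-2X/6-311+G(d,p) and 24.2 kcal/mol at ωB97M-V/def2-TZVP.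

The geometries were optimised at one of those levels, and that one serves as the reference for each comparison. Keeping the functional and changing the basis set, with B3LYP-D3(BJ)/def2-SVP as the reference, B3LYP-D3(BJ)/6-31G(d)//B3LYP-D3(BJ)/def2-SVP moves the barrier, counted from the separated molecules, by no more than 0.4 kcal/mol, in electronic energy in the gas phase: the two values count as about the same. A second basis set of that functional comes next: with B3LYP-D3(BJ)/def2-SVP as the reference, B3LYP-D3(BJ)/def2-TZVP//B3LYP-D3(BJ)/def2-SVP gives a barrier, counted from the separated molecules, that is 5.5 kcal/mol higher, in electronic energy in the gas phase. Then comes a different functional with its own basis set: with B3LYP-D3(BJ)/def2-SVP as the reference, M06-2X/6-311+G(d,p)//B3LYP-D3(BJ)/def2-SVP gives a barrier, counted from the separated molecules, that is 4.3 kcal/mol higher, in electronic energy in the gas phase.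

The first solvent gives this pair: at B3LYP-D3(BJ)/def2-SVP, in electronic energy, a conductor-like polarizable continuum model of acetonitrile in place of the gas phase raises the barrier, counted from the separated molecules, by 1.2 kcal/mol, and at B3LYP-D3(BJ)/def2-SVP, in electronic energy, the SMD (solvation model based on density) continuum model of acetonitrile in place of the gas phase raises the barrier, counted from the separated molecules, by 2.1 kcal/mol. For the second solvent, at B3LYP-D3(BJ)/def2-SVP, in electronic energy, a conductor-like polarizable continuum model of toluene in place of the gas phase moves the barrier, counted from the separated molecules, by 0.8 kcal/mol: the two values count as about the same, and at B3LYP-D3(BJ)/def2-SVP, in electronic energy, the SMD (solvation model based on density) continuum model of toluene in place of the gas phase raises the barrier, counted from the separated molecules, by 2.2 kcal/mol.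

Last, where the step leads. The calculation finds a reaction energy of -97.2 kcal/mol between the minima at the two ends of the path, in electronic energy at ωB97M-V/def2-TZVP//B3LYP-D3(BJ)/def2-SVP in the gas phase. The step has a reaction energy of -95.0 kcal/mol between the minima at the two ends of the path, in electronic energy at B3LYP-D3(BJ)/def2-SVP in the gas phase.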